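Student: For the step `CS[C:2](=[S:6])[O:4][CH2:9]/[CH:1]=[CH:3]/Oc1ccccc1>>CS[C:2]([S:6][C@@H:3](Oc1ccccc1)[CH:1]=[CH2:9])=[O:4]`, which number is "the barrier", and what does it depend on?

Tutor: Let us begin with the bonds. S6-C3 has to form, and O4-C9 has to break. Read the left side of the drawing slowly. C2 carries the methylthio group, a double bond to S6 and a single bond to O4. O4 leads on to the methylene carbon C9, then to C1, and C1 is double-bonded to C3, which bears the phenoxy group. On the right side, S6 has reached C3 and C9 is a terminal methylene carbon. The other drawn bonds have to shift as well. C2-O4 rises to a double bond and S6-C2 drops to a single bond. Along the chain, C9-C1 rises to a double bond and C1-C3 drops to a single bond.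

The step drawn here, read from left to right, is a [3,3] rearrangement of an O-allylic thiono compound to the S-allylic thiolo compound, drawn as one step.

At the saddle point the reacting atoms form a ring of six atoms, in a boat shape. So there is one saddle point to talk about, and three questions to put to it. How high does it stand? From which starting point is that height counted? And what becomes of the figure when the same structures are taken to other levels of theory?

To fix our terms, here the level is ωB97M-V/def2-TZVP//B3LYP-D3(BJ)/def2-SVP in the gas phase, energies are told in electronic energy and a barrier is measured from the reactant at its lowest located minimum, save where something else is named. On those terms the calculation arrives at a barrier of 26.5 kcal/mol at ωB97M-V/def2-TZVP//B3LYP-D3(BJ)/def2-SVP in the gas phase, in electronic energy, above the reactant at its lowest located minimum.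

Now the starting point. The path has a minimum of its own at the reactant end, and counting from there gives a barrier of 26.5 kcal/mol at ωB97M-V/def2-TZVP//B3LYP-D3(BJ)/def2-SVP in the gas phase, in electronic energy, above the minimum at the reactant end of the path.

Next comes the level of theory, with the geometries left untouched. One set of structures, the saddle point and the minima on both sides as optimised at B3LYP-D3(BJ)/def2-SVP, gives a barrier in electronic energy above the reactant at its lowest located minimum in the gas phase of 21.5 kcal/mol at B3LYP-D3(BJ)/def2-SVP, 29.1 kcal/mol at M06-2X/6-31G(d), 28.3 kcal/mol at M06-2X/def2-TZVP, 28.3 kcal/mol at ωB97X-D/def2-SVP and 26.5 kcal/mol at ωB97M-V/def2-TZVP.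

The geometry's own level can serve as the yardstick for each of the others in turn. With B3LYP-D3(BJ)/def2-SVP as the reference, M06-2X/6-31G(d)//B3LYP-D3(BJ)/def2-SVP gives a barrier, counted from the reactant at its lowest located minimum, that is 7.6 kcal/mol higher, in electronic energy in the gas phase. Then, with B3LYP-D3(BJ)/def2-SVP as the reference, M06-2X/def2-TZVP//B3LYP-D3(BJ)/def2-SVP gives a barrier, counted from the reactant at its lowest located minimum, that is 6.8 kcal/mol higher, in electronic energy in the gas phase. And with B3LYP-D3(BJ)/def2-SVP as the reference, ωB97X-D/def2-SVP//B3LYP-D3(BJ)/def2-SVP gives a barrier, counted from the reactant at its lowest located minimum, that is 6.8 kcal/mol higher, in electronic energy in the gas phase.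

Where does the step lead once the saddle point is crossed?

The calculation finds a reaction energy of -5.4 kcal/mol at B3LYP-D3(BJ)/def2-SVP in the gas phase, in electronic energy, between the minima at the two ends of the path.

The step ends with a reaction energy of -7.1 kcal/mol at ωB97M-V/def2-TZVP//B3LYP-D3(BJ)/def2-SVP in the gas phase, in electronic energy, between the minima at the two ends of the path.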